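`CS[C:5](=[S:1])[O:7][C@:9](C)(CCOC(C)=O)[CH3:8]`

Notes for later, on one step. The ring of reacting atoms has six members, S1, C5, O7, C9, C8 and H8, in the step `CS[C:5](=[S:1])[O:7][C@:9](C)(CCOC(C)=O)[CH3:8]>>CS[C:5]([SH:1])=[O:7].CC(=O)OCC[C:9](C)=[CH2:8]`.

The step drawn here, read from left to right, is a Chugaev elimination.

Walk round the ring on the left-hand structure. C5 carries the thione sulfur S1, a sulfur-bound methyl group and O7. O7 links C5 to C9, a tertiary carbon that bears a methyl group, the chain ending in the acetate ester, and C8, a second methyl carbon. H8 starts on C8. On the right-hand side the former H8 sits on S1, so H8-S1 forms and H8-C8 breaks. C9-O7 breaks as well, and the molecule falls into two fragments. C5-S1 drops to a single bond, O7-C5 rises to a double bond, and C8-C9 rises to a double bond. The ester end of the chain is drawn alike on both sides.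

That is the bookkeeping. Now the open questions. How high does the saddle point of this ring stand above the reactant? Which number deserves the name "the barrier" when one saddle point can be quoted several ways? How far does that number move when the level changes and the structures stay put? And where does the step end?

Convention for these notes: what follows is electronic energy at ωB97M-V/def2-TZVP on geometries from B3LYP-D3(BJ)/def2-SVP in the gas phase, with each barrier counted from the reactant at its lowest located minimum, wherever nothing else is named. For this saddle point the calculation gives a barrier of 32.4 kcal/mol at ωB97M-V/def2-TZVP//B3LYP-D3(BJ)/def2-SVP in the gas phase, in electronic energy, above the reactant at its lowest located minimum.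

Now the level of theory. Level after level on the same structures (the saddle point and the minima on both sides, from B3LYP-D3(BJ)/def2-SVP), the barrier in electronic energy above the reactant at its lowest located minimum in the gas phase reads 25.8 kcal/mol at B3LYP-D3(BJ)/def2-SVP, 33.3 kcal/mol at M06-2X/6-311+G(d,p), 31.9 kcal/mol at ωB97X-D/def2-SVP, 30.6 kcal/mol at ωB97X-D/def2-TZVP and 32.4 kcal/mol at ωB97M-V/def2-TZVP.

How far does each move away from the level that built the geometry shift the number? To start, in electronic energy in the gas phase, the change from B3LYP-D3(BJ)/def2-SVP to M06-2X/6-311+G(d,p)//B3LYP-D3(BJ)/def2-SVP raises the barrier, counted from the reactant at its lowest located minimum, by 7.5 kcal/mol. Next, in electronic energy in the gas phase, the change from B3LYP-D3(BJ)/def2-SVP to ωB97X-D/def2-SVP//B3LYP-D3(BJ)/def2-SVP raises the barrier, counted from the reactant at its lowest located minimum, by 6.1 kcal/mol. For the third comparison, in electronic energy in the gas phase, the change from B3LYP-D3(BJ)/def2-SVP to ωB97X-D/def2-TZVP//B3LYP-D3(BJ)/def2-SVP raises the barrier, counted from the reactant at its lowest located minimum, by 4.8 kcal/mol.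

That leaves the far end of the path, with the two fragments apart.

The step has a reaction energy of 2.9 kcal/mol at B3LYP-D3(BJ)/def2-SVP in the gas phase, in electronic energy, between the minima at the two ends of the path. It also has a reaction energy of 3.8 kcal/mol at ωB97M-V/def2-TZVP//B3LYP-D3(BJ)/def2-SVP in the gas phase, in electronic energy, between the minima at the two ends of the path.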